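What number should I quote as the barrier of this step? Start with the structures as drawn. In `[O:7]=[C:2]=CCl`, C2 is double-bonded to O7 and also to a carbon that bears the chlorine. In `O=[C:6]=[CH:3]C(F)(F)F`, C3 bears the trifluoromethyl group and is double-bonded to C6, which carries its own oxygen. Two bonds form, C3-C2 and C6-O7. C3-C6 drops to a single bond, and so does C2-O7. The carbon bearing the chlorine stays double-bonded to C2, outside the ring. The drawn product holds a four-membered ring.

The step drawn here, read from left to right, is a [2+2] cycloaddition of two ketenes to a 4-alkylidene beta-lactone (the diketene type).

The forecaster reasoned that the trifluoromethyl group would make C6 more electrophilic toward O7 and would also make C3 less nucleophilic. The forecaster expected the chlorine to have a similar mixed effect on its partner. The forecaster reasoned that ketenes would react readily with each other and that ring closure would relieve the cumulated system. It reasoned that two new sigma bonds would outweigh the cost of closing a small ring, so the step should run clearly downhill. The forecaster thought the trifluoromethyl group would limit that gain.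

The level is ωB97M-V/def2-TZVP//B3LYP-D3(BJ)/def2-SVP in the gas phase and the energies are given in electronic energy, unless something else is named; a barrier is counted from the separated molecules. The calculation gives this saddle point a barrier in electronic energy above the separated molecules at ωB97M-V/def2-TZVP//B3LYP-D3(BJ)/def2-SVP in the gas phase that comes to 21.5 kcal/mol. The blind forecast of 24.0 kcal/mol for the barrier in electronic energy above the separated molecules at ωB97M-V/def2-TZVP//B3LYP-D3(BJ)/def2-SVP in the gas phase was 2.5 kcal/mol too high. For the step as a whole, the two sides are separated by a reaction energy in electronic energy between the separate, relaxed molecules of the two sides at ωB97M-V/def2-TZVP//B3LYP-D3(BJ)/def2-SVP in the gas phase that comes to -31.9 kcal/mol. The blind forecast of -18.0 kcal/mol for the reaction energy in electronic energy between the separate, relaxed molecules of the two sides at ωB97M-V/def2-TZVP//B3LYP-D3(BJ)/def2-SVP in the gas phase was 13.9 kcal/mol too high.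

Now keep the same saddle point and change only the kind of energy. With zero-point energy included, the step has a barrier in electronic energy with zero-point energy above the separated molecules at ωB97M-V/def2-TZVP//B3LYP-D3(BJ)/def2-SVP in the gas phase that comes to 22.8 kcal/mol. Enthalpy comes next, with a barrier in enthalpy above the separated molecules at ωB97M-V/def2-TZVP//B3LYP-D3(BJ)/def2-SVP in the gas phase that comes to 22.2 kcal/mol.

The first free energy in the calculation is a barrier in free energy (harmonic, 1 atm) above the separated molecules at ωB97M-V/def2-TZVP//B3LYP-D3(BJ)/def2-SVP in the gas phase that comes to 35.6 kcal/mol. The free energy of activation is the difference in free energy between the saddle point and the separated reactants. Treating the low modes differently leads to a barrier in free energy (low modes after Grimme, 1 atm) above the separated molecules at ωB97M-V/def2-TZVP//B3LYP-D3(BJ)/def2-SVP in the gas phase that comes to 36.0 kcal/mol. Changing the standard state then brings a barrier in free energy (harmonic, 1 M) above the separated molecules at ωB97M-V/def2-TZVP//B3LYP-D3(BJ)/def2-SVP in the gas phase that comes to 33.7 kcal/mol, and with the low modes treated as before, a barrier in free energy (low modes after Grimme, 1 M) above the separated molecules at ωB97M-V/def2-TZVP//B3LYP-D3(BJ)/def2-SVP in the gas phase that comes to 34.1 kcal/mol.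

Next, hold the geometries and vary the method. With the saddle point and the minima on both sides kept as optimised at B3LYP-D3(BJ)/def2-SVP, the barrier in electronic energy above the separated molecules in the gas phase comes to 19.0 kcal/mol at B3LYP-D3(BJ)/def2-SVP, 16.2 kcal/mol at B3LYP-D3(BJ)/6-31G(d), 21.4 kcal/mol at M06-2X/6-311+G(d,p), 17.1 kcal/mol at PBE0-D3(BJ)/def2-TZVP and 21.5 kcal/mol at ωB97M-V/def2-TZVP. Taking the comparisons one at a time, set against B3LYP-D3(BJ)/def2-SVP, B3LYP-D3(BJ)/6-31G(d)//B3LYP-D3(BJ)/def2-SVP lowers the barrier, counted from the separated molecules, by 2.8 kcal/mol, both in electronic energy in the gas phase. Second, set against B3LYP-D3(BJ)/def2-SVP, M06-2X/6-311+G(d,p)//B3LYP-D3(BJ)/def2-SVP raises the barrier, counted from the separated molecules, by 2.4 kcal/mol, both in electronic energy in the gas phase. Third, set against B3LYP-D3(BJ)/def2-SVP, PBE0-D3(BJ)/def2-TZVP//B3LYP-D3(BJ)/def2-SVP lowers the barrier, counted from the separated molecules, by 1.9 kcal/mol, both in electronic energy in the gas phase.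

Last comes the medium, with two pairs of continuum models. Going from the gas phase to a conductor-like polarizable continuum model of acetonitrile at B3LYP-D3(BJ)/def2-SVP, in electronic energy, lowers the barrier, counted from the separated molecules, by 5.3 kcal/mol, and going from the gas phase to the SMD (solvation model based on density) continuum model of acetonitrile at B3LYP-D3(BJ)/def2-SVP, in electronic energy, lowers the barrier, counted from the separated molecules, by 5.5 kcal/mol. For the second pair, going from the gas phase to a conductor-like polarizable continuum model of toluene at B3LYP-D3(BJ)/def2-SVP, in electronic energy, lowers the barrier, counted from the separated molecules, by 2.7 kcal/mol, and going from the gas phase to the SMD (solvation model based on density) continuum model of toluene at B3LYP-D3(BJ)/def2-SVP, in electronic energy, lowers the barrier, counted from the separated molecules, by 2.2 kcal/mol.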